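`C=CC[N:3]=[N+:5]=[N-:2].O=[N+]([O-])[C:1]1=[CH:4]CCC1`

Two new bonds have to be made, N3-C1 and N2-C4, in this step: `C=CC[N:3]=[N+:5]=[N-:2].O=[N+]([O-])[C:1]1=[CH:4]CCC1>>C=CC[N:3]1[N:5]=[N:2][C@H:4]2CCC[C@@:1]12[N+](=O)[O-]`. The drawing breaks no bond outright. N3-N5 drops to a single bond. C1-C4 drops to a single bond as well. N5-N2 is drawn as a double bond on both sides of the arrow. As drawn, from left to right, this step is a 1,3-dipolar cycloaddition of an azide to an alkene.

Which atoms are these in the two molecules? In the azide `C=CC[N:3]=[N+:5]=[N-:2]`, N3 carries the carbon chain with the terminal double bond, N2 is the outer nitrogen with the formal negative charge, and N5 stands between them with the formal positive charge. In `O=[N+]([O-])[C:1]1=[CH:4]CCC1`, a ring of five carbons, C1 carries the nitro group and is joined by the double bond to C4, which carries one hydrogen. Three methylene carbons complete that ring.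

What does the drawn product look like? In `C=CC[N:3]1[N:5]=[N:2][C@H:4]2CCC[C@@:1]12[N+](=O)[O-]`, N3 is bonded to C1 and N2 to C4, so N3, N5, N2, C4 and C1 make up a new ring of five atoms. This ring shares C1-C4 with the carbocycle. The nitro group stays on C1, the chain stays on N3, and the terminal double bond of the chain is drawn unchanged. C1 and C4 are drawn as stereocentres.

Energies and bond orders come next. Here, energies are given in electronic energy at B3LYP-D3(BJ)/def2-SVP in the gas phase, unless something else is named, and a barrier is counted from the complex of the two partners. Also, by bond order is meant the Wiberg bond order in the IAO basis.

What do N3-C1 and N2-C4 measure on the climb? Once 25% of the stretch of the path in which the bonds change lies behind, the electronic energy at B3LYP-D3(BJ)/def2-SVP in the gas phase has come to 14.6 kcal/mol above the complex of the two partners; N3-C1 measures 2.30 Å (bond order 0.14), N2-C4 measures 2.29 Å (0.19).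

Where does the transition state lie? The transition state is reached at 44% of the stretch of the path in which the bonds change.

How high does it stand? The calculation gives a 17.4 kcal/mol barrier at B3LYP-D3(BJ)/def2-SVP in the gas phase, in electronic energy, above the complex of the two partners. Beside it stands a 22.2 kcal/mol barrier at ωB97M-V/def2-TZVP//B3LYP-D3(BJ)/def2-SVP in the gas phase, in electronic energy, above the complex of the two partners.

How far have the two forming bonds come at the transition state? At the transition state the two forming bonds stand, on average, at 35% of their change in bond order; under 40% counts as early and over 60% as late, so it is early; the per cent of the stretch measures something else, the place on the way. The path has a single stage.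

On the other side of the transition state, N3-C1 and N2-C4 are again the bonds to look at. Once 99% of the stretch of the path in which the bonds change lies behind, the electronic energy at B3LYP-D3(BJ)/def2-SVP in the gas phase has come to 16.3 kcal/mol below the complex of the two partners; N3-C1 measures 1.56 Å (bond order 0.91), N2-C4 measures 1.52 Å (0.96). The point at 99% of that stretch is not the path's end: its energy stands 7.8 kcal/mol above the minimum at the product end of the path. The step has a reaction energy of -24.1 kcal/mol at B3LYP-D3(BJ)/def2-SVP in the gas phase, in electronic energy, between the minima at the two ends of the path.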